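We begin with what the forecaster can see and what it cannot. It has the drawn structures, the bonds that change, the level of theory and the medium, and it has no number from the calculation. Let us put the same drawing on the board: `C([N:3]([C@H](C)c1nc2c(C(N)=O)cccc2[nH]1)C(C)C)CC[CH2:5][Br:4]>>C(C)([N+:3]1(CCC[CH2:5]1)[C@@H](c1[nH]c2c(n1)c(C(N)=O)ccc2)C)C.[Br-:4]`. As drawn, the step is a ring closure in which an amine displaces bromide from its own chain.

Reading the drawing, we find N3 bearing an isopropyl group, the four-carbon chain and a carbon that carries a methyl group and the benzimidazole unit. N3-C5 forms and C5-Br4 breaks. The product carries a five-membered ring. In that product N3 has a formal positive charge, and bromide stands as a separate anion.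

The forecaster reasoned that charge separates in this step. It expected a penalty for that separation in the gas phase. It reasoned that the transition state should be strongly polarized, with the carbon-bromine bond stretched. The forecaster thought that the isopropyl group and the branched group on nitrogen would raise the cost of a fourth bond there, and that they would push the forming distance outward. The forecaster pictured the tether holding the nitrogen close to C5. It reasoned that bromide would be a good leaving group and would lower the barrier. The ring hydrogen on nitrogen might reach round to the departing bromide in a weak contact and offset part of the penalty. On this reasoning it guessed one barrier and one length for each of the two changing bonds.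

Now we turn to the calculation. Behind both geometries and energies stands OrbMol v2, which is a neural network potential. Values are gas-phase electronic energy, measured from the minimum on the reactant side.

How high is the climb? The computation yields a 27.7 kcal/mol barrier. The blind guess of 25.0 kcal/mol for the barrier proved 2.7 kcal/mol too low. The balance of the step comes to a 9.4 kcal/mol reaction energy, from the first minimum to the last, with the products still together as an ion pair. The path began from one initial conformer.

Next we look at the transition state itself, one bond at a time. GFN2-xTB yielded the bond orders, of Wiberg's kind. For the new bond, the optimised structure shows N3-C5 measuring 2.01 Å at the saddle. The guess of 2.05 Å for N3-C5 lay 0.04 Å too long. The same structure carries a bond order of 0.37 for N3-C5, and the product has N3-C5 at 1.54 Å at the product end.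

On the bromine side, the reactant has C5-Br4 at 1.95 Å at the reactant end of the path. The saddle point has a bond order of 0.50 for C5-Br4 in the transition structure and C5-Br4 at 2.57 Å in the transition state. The forecast of 2.60 Å for C5-Br4 lay 0.03 Å too long. The potential was built to copy ωB97M-V in def2-TZVPD. The reaction energy is uphill only because nothing solvates the ions in the gas phase: in a polar solvent such a ring closure runs downhill, to the ammonium salt.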